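When `[N-:9]=[N+:5]=[N:7]c1c(F)c(F)c(F)c(F)c1F` adds across `CO/[CH:4]=[CH:6]/[N+](=O)[O-]`, which nitrogen ends up on the nitro-bearing carbon?

Begin with the atoms that react. The three nitrogens of the first molecule form a chain: N7 carries the pentafluorophenyl ring, N5 stands in the middle, and N9 is the terminal atom. The second molecule brings a carbon-carbon double bond: C4 carries the methoxy group and C6 carries the nitro group. Each end of the nitrogen chain has to bond to one of these two carbons, and a ring of five atoms closes. C4-C6 and N5-N7 each drop to a single bond in the product on either path.

The atoms can pair up in two ways. The path with the nitro-bearing carbon at terminal nitrogen runs `Fc1c(F)c(F)c([N:7]=[N+:5]=[N-:9])c(F)c1F.CO/[CH:4]=[CH:6]/[N+](=O)[O-]>>CO[C@@H:4]1[N:7](c2c(F)c(F)c(F)c(F)c2F)[N:5]=[N:9][C@H:6]1[N+](=O)[O-]`. There, N7-C4 and N9-C6 are the new bonds, and the product is `CO[C@H]1[C@H]([N+](=O)[O-])N=NN1c1c(F)c(F)c(F)c(F)c1F`. The path with the nitro-bearing carbon at substituted nitrogen runs `Fc1c(F)c(F)c([N:7]=[N+:5]=[N-:9])c(F)c1F.CO/[CH:4]=[CH:6]/[N+](=O)[O-]>>CO[C@@H:4]1[N:9]=[N:5][N:7](c2c(F)c(F)c(F)c(F)c2F)[C@H:6]1[N+](=O)[O-]`. There, N7-C6 and N9-C4 are the new bonds, and the product is `CO[C@@H]1N=NN(c2c(F)c(F)c(F)c(F)c2F)[C@H]1[N+](=O)[O-]`.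

That leaves three questions for you to keep in mind. How do the new bonds compare at each transition state? How high is each barrier? What separates the two transition states in charge?

One note on terms comes in here: the charges are IAO charges and the bond orders are of Wiberg's kind, in the IAO basis, at B3LYP-D3(BJ)/def2-SVP.

How do the two new bonds compare at the saddle point of the terminal-nitrogen path? N7-C4 at the transition state of the nitro-bearing carbon at terminal nitrogen path, 2.11 Å, and N9-C6, 2.11 Å, are about the same. Now look at the rival saddle point: N9-C4 at the transition state of the nitro-bearing carbon at substituted nitrogen path, 2.01 Å, is shorter than N7-C6, 2.08 Å. And where do these structures stand along their paths? The transition state is early in both paths.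

Next come the heights. Unless the sentence names something else, read every energy as electronic energy at ωB97M-V/def2-TZVP on geometries from B3LYP-D3(BJ)/def2-SVP in the gas phase and every barrier as measured from the separated molecules. Set side by side in the calculation, from the nitro-bearing carbon at substituted nitrogen path to the nitro-bearing carbon at terminal nitrogen path the barrier in electronic energy above the separated molecules at ωB97M-V/def2-TZVP//B3LYP-D3(BJ)/def2-SVP in the gas phase goes down by 2.7 kcal/mol, from 21.3 kcal/mol to 18.6 kcal/mol. With both barriers now in view, the nitro-bearing carbon at terminal nitrogen path is favoured over the nitro-bearing carbon at substituted nitrogen path, of the paths computed. For a second look at the two saddle points, the barrier in electronic energy above the separated molecules at B3LYP-D3(BJ)/def2-SVP in the gas phase on the nitro-bearing carbon at terminal nitrogen path, 12.8 kcal/mol, is lower than that on the nitro-bearing carbon at substituted nitrogen path, 15.8 kcal/mol. And what about the products? The reaction energy in electronic energy between the separate, relaxed molecules of the two sides at ωB97M-V/def2-TZVP//B3LYP-D3(BJ)/def2-SVP in the gas phase on the nitro-bearing carbon at substituted nitrogen path, -26.8 kcal/mol, is lower than that on the nitro-bearing carbon at terminal nitrogen path, -24.9 kcal/mol.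

Now turn to the charges, beginning with the nitrogen that carries the ring. The charge on N7 at the transition state of the nitro-bearing carbon at terminal nitrogen path, -0.19 e, is more negative than that at the transition state of the nitro-bearing carbon at substituted nitrogen path, -0.15 e. On the alkene side, the optimised structure shows a charge of 0.13 e on C4 at the transition state of the nitro-bearing carbon at terminal nitrogen path and a charge of -0.17 e on C6. The rival structure has a charge of 0.09 e on C4 at the transition state of the nitro-bearing carbon at substituted nitrogen path and a charge of -0.09 e on C6. At the other end of the nitrogen chain, the charge on N9 at the transition state of the nitro-bearing carbon at terminal nitrogen path, -0.12 e, is more positive than that at the transition state of the nitro-bearing carbon at substituted nitrogen path, -0.16 e.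

Does the charge on N9 at the transition state go along with the barrier here?

In this pair the lower barrier in electronic energy above the separated molecules at ωB97M-V/def2-TZVP//B3LYP-D3(BJ)/def2-SVP in the gas phase goes with the less negative charge on N9 at the transition state.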